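`CC(C)(c1c(F)c(F)c(F)c(F)c1F)[C:7]#[CH:8].Cl[B:4](Cl)[Cl:6]>>CC(C)(c1c(F)c(F)c(F)c(F)c1F)/[C:7](=[CH:8]/[Cl:6])[B:4](Cl)Cl`

`CC(C)(c1ccc([N+](=O)[O-])cc1)[C:7]#[CH:8].Cl[B:4](Cl)[Cl:6]>>CC(C)(c1ccc([N+](=O)[O-])cc1)/[C:7](=[CH:8]/[Cl:6])[B:4](Cl)Cl`

As drawn, from left to right, either reaction is a haloboration of an alkyne, boron and the halogen adding to one side over four centres.

The single change between the two structures is the aryl ring. The pentafluorophenyl member carries a benzene ring with fluorine on all five open positions; the 4-nitrophenyl member carries a benzene ring with a nitro group para to the point of attachment and hydrogen on the four remaining positions. In each member the ring is bonded to a quaternary carbon that also bears two methyl groups and the alkyne. That quaternary carbon is the neighbour of C7, and the ring stands beyond it, on no reacting atom. Each alkyne is terminal, with C7 as its internal carbon and C8 as the carbon that bears the hydrogen. The partner in both reactions is boron trichloride, with B4 as its boron and Cl6 as one of its three chlorine atoms.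

The bond changes are the same in both members: C7-B4 forms, C8-Cl6 forms, and B4-Cl6 breaks, while C7-C8 goes from the triple bond of the alkyne to a double bond. Each product is an alkenyl dichloroborane: C7 carries the quaternary carbon and B4 with its two remaining chlorine atoms, C8 carries Cl6 and the hydrogen, and B4 and Cl6 are drawn cis across the double bond.

No lower barrier is named where the two lie within 1.0 kcal/mol; both kinds of energy are computed on one set of geometries, optimised at B3LYP-D3(BJ)/def2-SVP, with the harmonic frequencies from there; the level and the medium stay the same throughout: B3LYP-D3(BJ)/def2-SVP, in the gas phase; the zero of both barriers is the separated molecules; for the free energies every molecule counts as an ideal gas at 1 atm and 298.15 K; the free energy, unlike the electronic energy, counts that two separate molecules give up free motion to reach one saddle point.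

In electronic energy the barrier is 13.0 kcal/mol for the pentafluorophenyl member and 14.8 kcal/mol for the 4-nitrophenyl member; the gap is 1.8 kcal/mol, and the lower barrier is the pentafluorophenyl member's.

The barriers in free energy are 26.2 kcal/mol for the pentafluorophenyl member and 28.1 kcal/mol for the 4-nitrophenyl member: the pentafluorophenyl member has the lower barrier, by 1.9 kcal/mol.

From electronic energy to free energy the pentafluorophenyl member's barrier moves by +13.2 kcal/mol and the 4-nitrophenyl member's by +13.3 kcal/mol; the gap between the two, counted as the 4-nitrophenyl member's barrier less the pentafluorophenyl member's, changes from +1.8 kcal/mol to +1.9 kcal/mol, by 0.1 kcal/mol.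

Across 52 counted pairs of 61 reactions in this class, barriers move by 12.6 kcal/mol in the median, gaps by 0.5 kcal/mol, each taken without its sign; in eight of ten pairs the gap moves by 1.0 kcal/mol at most; of the 36 pairs whose gap is called in electronic energy, the order in free energy is the same in 34, the reverse in none and too close to call in 2; this pair is among those counted.

When a further pair of the class is taken up, the gap in free energy is usually found within 1.0 kcal/mol of the gap in electronic energy; a barrier by itself moves by 12.6 kcal/mol in the median, at least twice as far as a gap (0.5 kcal/mol); how true the harmonic treatment is lies outside these numbers.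

Worked on this pair: a move of 0.1 kcal/mol, within the allowance of 1.0 kcal/mol; and the order stands: the lower barrier is the pentafluorophenyl member's in electronic energy and in free energy.

How often such an estimate holds was counted on some computed cases of the class; for further cases it may hold less often.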